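A: Read the groups off the drawing: `COC(=O)[C:3]1=[C:9](c2ccc(Cl)cc2)[C@@H:1]2O[C@H:7]1[CH:8]=[CH:2]2>>COC(=O)[c:3]1[c:9](-c2ccc(Cl)cc2)[cH:1]o[cH:7]1.[CH:2]#[CH:8]`. C3 carries the ester group and C9 the chlorophenyl ring. C1 and C7 are the bridgeheads, both bonded to the ring oxygen, and each has a hydrogen and no other substituent. C2 and C8 form the unsubstituted bridge, each bearing one hydrogen.

B: So which bonds have to go?

A: Two bonds break, C1-C2 and C7-C8. That frees the bridge as `C#C` and leaves `COC(=O)c1cocc1-c1ccc(Cl)cc1`.

B: As drawn, from left to right, this step is a retro-Diels-Alder loss of an alkyne from a 7-oxanorbornadiene to a furan.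

B: Now the open questions. How high is the saddle point, and which of its several numbers deserves the name barrier?

A: Start with the convention: energies are given in electronic energy at ωB97M-V/def2-TZVP//B3LYP-D3(BJ)/def2-SVP in the gas phase, unless something else is named, and a barrier is counted from the reactant at its lowest located minimum. On that footing, the calculation gives a 42.6 kcal/mol barrier in electronic energy above the reactant at its lowest located minimum at ωB97M-V/def2-TZVP//B3LYP-D3(BJ)/def2-SVP in the gas phase.

B: That treats the nuclei as standing still. What is the first term to add?

A: Zero-point energy is the vibrational energy that a molecule keeps even in its lowest vibrational state.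

B: And with that term included?

A: The saddle point then has a 38.9 kcal/mol barrier in electronic energy with zero-point energy above the reactant at its lowest located minimum at ωB97M-V/def2-TZVP//B3LYP-D3(BJ)/def2-SVP in the gas phase.

B: Next, thermal terms. What does enthalpy bring?

A: Enthalpy brings a 39.7 kcal/mol barrier in enthalpy above the reactant at its lowest located minimum at ωB97M-V/def2-TZVP//B3LYP-D3(BJ)/def2-SVP in the gas phase.

B: And free energy?

A: The harmonic treatment yields a 37.8 kcal/mol barrier in free energy (harmonic, 1 atm) above the reactant at its lowest located minimum at ωB97M-V/def2-TZVP//B3LYP-D3(BJ)/def2-SVP in the gas phase.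

B: What happens to the low modes?

A: Handling them by Grimme's scheme yields a 38.2 kcal/mol barrier in free energy (low modes after Grimme, 1 atm) above the reactant at its lowest located minimum at ωB97M-V/def2-TZVP//B3LYP-D3(BJ)/def2-SVP in the gas phase.

B: One choice remains, the standard state. What appears on the other standard state?

A: The harmonic treatment there yields a 37.8 kcal/mol barrier in free energy (harmonic, 1 M) above the reactant at its lowest located minimum at ωB97M-V/def2-TZVP//B3LYP-D3(BJ)/def2-SVP in the gas phase. The Grimme treatment there yields a 38.2 kcal/mol barrier in free energy (low modes after Grimme, 1 M) above the reactant at its lowest located minimum at ωB97M-V/def2-TZVP//B3LYP-D3(BJ)/def2-SVP in the gas phase.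

B: Where does the step lead?

A: The step has a reaction energy in electronic energy between the minima at the two ends of the path at ωB97M-V/def2-TZVP//B3LYP-D3(BJ)/def2-SVP in the gas phase that comes to 13.5 kcal/mol.

B: The geometry level has a reaction energy in electronic energy between the minima at the two ends of the path at B3LYP-D3(BJ)/def2-SVP in the gas phase that comes to 11.8 kcal/mol.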